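On seeing the two structures, the forecaster thought that the aryloxysulfonyl group on the alkene was the thing to reason from. The forecaster was given the drawings, the changing bonds, the method and the questions, and no number.

The step as drawn is `COc1ccccc1OS(=O)(=O)/[CH:7]=[CH:9]/c1ccccc1Cl.C1[CH:4]=[CH:5][CH:2]=[CH:6]1>>COc1ccccc1OS(=O)(=O)[C@@H:7]1[C@@H:9](c2ccccc2Cl)[C@H:4]2C[C@@H:6]1[CH:2]=[CH:5]2`. This is a Diels-Alder reaction.

The substrate, drawn first, carries the aryloxysulfonyl group on C7 and the chlorophenyl ring on C9. In the cyclopentadiene, C4 and C6 are the two carbons joined to the methylene carbon of the ring. Between the two sides, C9-C4 and C7-C6 form. C7-C9, C4-C5 and C2-C6 drop to single bonds, and C5-C2 rises to a double bond.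

How high should the barrier be? The forecaster reasoned that the group on C7 was a strong inductive acceptor and would lower the acceptor orbital of the alkene. That should bring the barrier below that of plain ethylene. The forecaster expected the chlorophenyl group to push the other way. Its conjugation with the alkene would be partly lost at the transition state, and the ortho chlorine would twist the ring. Against this, the forecaster expected attractive contact between the large aryl groups and the diene. With no entropy or zero-point cost in the energy, that contact should pull the number down.

Which forming bond should be the shorter at the transition state? The forecaster reasoned that the polarised alkene would make C9 the more electrophilic end. That should favour C9-C4 and place negative charge next to sulfur at C7. The forecaster expected the aryl group on C9 to oppose this through its size and its benzylic stabilisation. It thought that a sulfonyl group would stabilise charge less by conjugation than a carbonyl would. The forecaster concluded that C9-C4 would be the shorter bond and C7-C6 the longer, with a limited gap between them.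

What does the calculation say about the barrier? The coordinates and energies were computed with the neural network potential OrbMol v2. The potential was built to copy ωB97M-V/def2-TZVPD. A small network trained on like steps at the potential's target DFT level corrected both geometries and energies. Gas-phase electronic energy is meant, counted from the separated molecules. For this step the computation yields an activation barrier of 9.3 kcal/mol. The blind forecast of 12.0 kcal/mol for the barrier was 2.7 kcal/mol too high. A single starting conformer stands behind the barrier.

And the energy of the whole step? It comes out as a -31.8 kcal/mol reaction energy between the isolated, relaxed molecules of the two sides.

How far have the bonds changed at the transition state? GFN2-xTB gave both the charges and the Wiberg bond orders. The two forming bonds show a C9-C4 bond order of 0.29 at the saddle and a C7-C6 bond order of 0.32. The alkene of the substrate stands with a C7-C9 bond order of 1.48. The ring of the cyclopentadiene has a C4-C5 bond order of 1.49, a C2-C6 bond order of 1.46 and a C5-C2 bond order of 1.39.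

How long are the two new bonds? The optimised product has C9-C4 at 1.57 Å at the path's end and C7-C6 at 1.56 Å at the product end.

The computed saddle point shows C9-C4 at 2.23 Å at the saddle point. The guess of 2.17 Å for C9-C4 proved 0.06 Å too short. The other forming bond shows C7-C6 at 2.21 Å at the saddle. The guess of 2.27 Å for C7-C6 was 0.06 Å too long. The sulfonyl group on the alkene lies under the diene (endo), and the other approach is not told here.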